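Reading `O=c1o[cH:8][cH:1][cH:2][c:3]1F.COc1ccc([C:4]#[CH:7])cc1>>COc1ccc([C:4]2=[CH:7][C@H:8]3OC(=O)[C@:3]2(F)[CH:2]=[CH:1]3)cc1` from the left, C3 of the pyrone ring carries the fluorine and is bonded to the ring carbonyl carbon, while C8 at the other end of the diene unit carries a hydrogen and is bonded to the ring oxygen. C1 and C2 lie between these two carbons. On the alkyne, C4 bears the para-methoxyphenyl group and C7 bears a hydrogen. The step drawn here, read from left to right, is a Diels-Alder reaction of a 2-pyrone with an alkyne. As drawn, C3-C4 and C8-C7 form, and C2-C1 rises to a double bond. C4-C7 is drawn triple on the left and double on the right, and the lactone group ends up as a bridge between C3 and C8.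

The forecaster reasoned that the pyrone ring would be a flat and stiff diene. It thought that alkynes should be poorer dienophiles than alkenes, so it expected a barrier above that of an activated alkene cycloaddition. The forecaster argued that two new sigma bonds in place of two pi bonds should release energy. It expected the lost stabilisation of the pyrone ring and the new bridge to pay back part of that release. It still expected a clearly favourable reaction energy.

What follows is electronic energy at ωB97M-V/def2-TZVP on geometries from B3LYP-D3(BJ)/def2-SVP in the gas phase wherever nothing else is named, with each barrier counted from the separated molecules. To form the new bonds the partners must pass a saddle point, and the calculation assigns it a barrier in electronic energy above the separated molecules at ωB97M-V/def2-TZVP//B3LYP-D3(BJ)/def2-SVP in the gas phase that comes to 20.7 kcal/mol. On that height, the blind forecast of 25.0 kcal/mol for the barrier in electronic energy above the separated molecules at ωB97M-V/def2-TZVP//B3LYP-D3(BJ)/def2-SVP in the gas phase came out 4.3 kcal/mol too high.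

That number belongs to one starting point. The path itself begins at a minimum where the two partners lie together, and that zero yields a barrier in electronic energy above the complex of the two partners at ωB97M-V/def2-TZVP//B3LYP-D3(BJ)/def2-SVP in the gas phase that comes to 26.9 kcal/mol. The distance between the two zeros can also be read at the level of the geometries. Counted from the complex of the two partners the barrier in electronic energy at B3LYP-D3(BJ)/def2-SVP in the gas phase is 8.4 kcal/mol higher than counted from the separated molecules. One caution: in a basis of this size each partner borrows the other's basis functions once the two are close, which lowers the complex and the transition state by a few kcal/mol against the separated molecules (basis-set superposition).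

The next thing to vary is the level of theory, with the geometries left as they are. The barrier in electronic energy above the separated molecules in the gas phase, always with the saddle point and the minima on both sides as optimised at B3LYP-D3(BJ)/def2-SVP, comes to 13.7 kcal/mol at B3LYP-D3(BJ)/def2-SVP, 22.6 kcal/mol at B3LYP/6-31G(d), 12.7 kcal/mol at B3LYP-D3(BJ)/6-31G(d), 17.8 kcal/mol at B3LYP-D3(BJ)/def2-TZVP and 20.7 kcal/mol at ωB97M-V/def2-TZVP. Two of these entries also stand as shifts against the level of the geometries. In electronic energy in the gas phase, the change from B3LYP-D3(BJ)/def2-SVP to B3LYP/6-31G(d)//B3LYP-D3(BJ)/def2-SVP raises the barrier, counted from the separated molecules, by 8.9 kcal/mol. In the same way, in electronic energy in the gas phase, the change from B3LYP-D3(BJ)/def2-SVP to B3LYP-D3(BJ)/def2-TZVP//B3LYP-D3(BJ)/def2-SVP raises the barrier, counted from the separated molecules, by 4.1 kcal/mol.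

The step closes with a reaction energy in electronic energy between the minima at the two ends of the path at ωB97M-V/def2-TZVP//B3LYP-D3(BJ)/def2-SVP in the gas phase that comes to -33.2 kcal/mol. The geometry's own level returns a reaction energy in electronic energy between the minima at the two ends of the path at B3LYP-D3(BJ)/def2-SVP in the gas phase that comes to -29.2 kcal/mol. The calculation also holds a reaction energy in electronic energy between the separate, relaxed molecules of the two sides at ωB97M-V/def2-TZVP//B3LYP-D3(BJ)/def2-SVP in the gas phase that comes to -39.5 kcal/mol. The blind forecast of -20.0 kcal/mol for the reaction energy in electronic energy between the separate, relaxed molecules of the two sides at ωB97M-V/def2-TZVP//B3LYP-D3(BJ)/def2-SVP in the gas phase came out 19.5 kcal/mol too high.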